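`C/[N:7]=[C:3](/C)[CH:8](N)[N:2](C)N`

Bonds to make and break, by label: N2-C3 and C8-N7 form, C8-N2 breaks, and C3-N7 drops to a single bond, in this step: `C/[N:7]=[C:3](/C)[CH:8](N)[N:2](C)N>>C[N:7]1[C:3](C)([N:2](C)N)[CH:8]1N`. What is called its class here: steps of two public data sets, computed anew, whose bonds form, break and change in order between the same elements and in the same pattern as this one's.

The reactant is a neutral open chain, and the product has the same atoms in a new arrangement. Start at the imine end: C3 and N7 share the double bond. N7 carries a methyl group and nothing else besides C3. C3 carries a methyl group and is joined to C8. C8 is a saturated carbon with four neighbours: C3, N2, an amino group and one hydrogen. N2 is one end of a hydrazine unit: it bears a methyl group and a terminal amino group, and its third bond goes to C8. Each new bond joins atoms that are one atom apart in the reactant: N2 and C3 have C8 between them, and N7 and C8 have C3 between them. So the hydrazine unit changes carbons, from C8 to C3, and N7 bonds to the carbon that the hydrazine unit leaves. No hydrogen moves, and the bond between the two nitrogens of the hydrazine unit, the amino group on C8 and the three methyl groups keep their places. C3 and C8 stay bonded to each other in both structures. At the saddle point the reacting atoms N2, C3, N7 and C8 form a ring of four atoms. New in the product is a three-membered ring of N7, C3 and C8, an aziridine: N7 now bears its methyl group and two ring bonds, C3 is a saturated ring carbon bearing its methyl group and the hydrazine unit through N2, and C8 bears the amino group and its hydrogen.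

Electronic energies in the gas phase, barriers from the minimum at the reactant end of the path; both levels on geometries from B3LYP-D3(BJ)/def2-SVP. From M06-2X/def2-TZVP to ωB97M-V/def2-TZVP this step's barrier goes from 70.1 kcal/mol to 69.2 kcal/mol: by -0.9 kcal/mol. Over 101 steps of the class, computed alike, that change has a median of -0.8 kcal/mol; its middle eight tenths run from -1.9 kcal/mol to +0.4 kcal/mol: this step lies inside that span. In eight of ten or more of these steps the class's median, added to the barrier at M06-2X/def2-TZVP, gave the barrier at ωB97M-V/def2-TZVP to within 1.2 kcal/mol: on a next step of the class computed alike allow for that much. On this step itself 70.1 kcal/mol with the median added gives 69.3 kcal/mol, 0.1 kcal/mol from the 69.2 kcal/mol at ωB97M-V/def2-TZVP: within that allowance; with nothing added the two barriers lie 0.9 kcal/mol apart; this step is itself among the 101 steps counted.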